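Notes to self on this step, reaction as drawn: `Oc1cc(OC[CH:7]=[CH2:4])[c:2]cc1CN1CCC2(CCCCC2)CC1>>Oc1cc2[c:2](cc1CN1CCC3(CCCCC3)CC1)[C@H:7]([CH2:4])CO2`. C2 is a ring carbon with an open valence, and its neighbour in the ring carries the ether oxygen. That oxygen is joined to a methylene group, which carries C7, the inner alkene carbon. C4 is the terminal alkene carbon. The same ring also bears a hydroxyl group and a methylene group linked to the nitrogen of the spiro amine, both away from C2. One bond forms, C7-C2, and C4-C7 drops to a single bond. In the product the open valence sits on C4.

The drawing shows a closure of a five-membered ring by an aryl radical at an allyl group.

The forecaster reasoned that an aryl radical would be very reactive because its unpaired electron sat in an orbital with high s character. It argued that trading the alkene pi bond for a strong bond to the ring should release plenty of energy. An early transition state with a small intrinsic barrier should then follow. The forecaster expected a short tether to allow the approach with only a small compression of the attack angle. Freezing two tether rotations should add a small free-energy cost to that small electronic barrier. The forecaster expected C7-C2 to be long at such an early transition state. It thought the tether should keep that bond from being extremely long.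

Lengths next. The alkene bond shows a C4-C7 distance of 1.32 Å at the reactant end. The saddle point has C7-C2 measuring 2.31 Å in the transition state and C4-C7 at 1.34 Å at the transition state. The guess of 2.32 Å for C7-C2 is 0.01 Å longer than the calculated value. The product structure has C7-C2 at 1.52 Å at the path's product end and C4-C7 at 1.48 Å at the product end.

Now the energies: gas-phase free energy (Grimme's treatment of low modes, 298 K, 1 atm) is meant, measured from the starting minimum. The neural network potential OrbMol v2 provided both energies and geometries. The climb comes out as a barrier of 2.9 kcal/mol. The blind forecast of 5.5 kcal/mol for the barrier lies 2.6 kcal/mol over the calculated value. The step closes with a reaction energy of -34.1 kcal/mol, between the two end minima. The path began from one initial conformer. The potential stands in for ωB97M-V in def2-TZVPD.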